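Both paths start from the same pair of molecules. One is `[CH:3]#[N+:7][NH-:6]`, a chain that runs from C3 through N7 to N6. The other is `COC(=O)OC[C:5]#[CH:4]`, whose triple bond joins the terminal C4 to C5, and C5 carries the methylene carbon with the carbonate group behind it. The two ends of the chain, C3 and N6, each bond to one carbon of the triple bond, and a ring of five atoms closes. The fork lies in which carbon meets which end.

On the substituted carbon at carbon path, drawn as `[CH:3]#[N+:7][NH-:6].COC(=O)OC[C:5]#[CH:4]>>COC(=O)OC[c:5]1[cH:3][n:7][nH:6][cH:4]1`, the new bonds are C3-C5 and N6-C4. On the substituted carbon at nitrogen path, drawn as `[CH:3]#[N+:7][NH-:6].COC(=O)OC[C:5]#[CH:4]>>COC(=O)OC[c:5]1[nH:6][n:7][cH:3][cH:4]1`, they are C3-C4 and N6-C5. The products differ accordingly. In `COC(=O)OC[c:5]1[cH:3][n:7][nH:6][cH:4]1`, the ring carbon C5 with the side chain stands between C3 and C4. In `COC(=O)OC[c:5]1[cH:4][cH:3][n:7][nH:6]1`, C5 stands between N6 and C4. The two nitrogens stay neighbours in either ring, and N6 keeps its hydrogen. Three questions are open. How far has each new bond come at its transition state? How high is each barrier? How do the two products compare?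

The new bonds can be followed by their lengths and by their bond orders, and the bond orders are of Wiberg's kind, in the IAO basis, at B3LYP-D3(BJ)/def2-SVP. Take the substituted carbon at carbon path. Its saddle point shows 2.37 Å for C3-C5 and 2.35 Å for N6-C4 at the transition state of the substituted carbon at carbon path. In terms of bond order, C3-C5 has covered 17% of the way to its product bond order, and N6-C4 has covered 17% of the way to its product bond order. Are the two bonds matched in their progress on this path? N6-C4 and C3-C5 are about equally far along at the transition state of the substituted carbon at carbon path.

Now the substituted carbon at nitrogen path, with its other pairing of atoms. Its saddle point shows 2.29 Å for C3-C4 and 2.47 Å for N6-C5 at the transition state of the substituted carbon at nitrogen path. Here C3-C4 has covered 18% of the way to its product bond order, and N6-C5 has covered 13% of the way to its product bond order. Where do these saddle points stand along their paths? In the calculation, the transition state is early in both paths.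

That leaves the heights of the two saddle points, both measured from one common starting point, the same pair of molecules apart from each other. What follows is electronic energy at ωB97M-V/def2-TZVP on geometries from B3LYP-D3(BJ)/def2-SVP in the gas phase, with each barrier counted from the separated molecules, wherever nothing else is named. Set side by side, from the substituted carbon at carbon path to the substituted carbon at nitrogen path the barrier in electronic energy above the separated molecules at ωB97M-V/def2-TZVP//B3LYP-D3(BJ)/def2-SVP in the gas phase goes down by 1.2 kcal/mol, from 7.7 kcal/mol to 6.5 kcal/mol. The verdict of the calculation on the fork is plain: the substituted carbon at nitrogen path is favoured over the substituted carbon at carbon path, of the paths computed.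

Then the two rings themselves, each with the side chain on C5 and with different neighbours around that carbon. For the energy released on forming them, the reaction energy in electronic energy between the separate, relaxed molecules of the two sides at ωB97M-V/def2-TZVP//B3LYP-D3(BJ)/def2-SVP in the gas phase on the substituted carbon at nitrogen path, -116.6 kcal/mol, is lower than that on the substituted carbon at carbon path, -114.5 kcal/mol.

One further pair of barriers for the same two saddle points remains to be set beside the first: the barrier in electronic energy above the separated molecules at B3LYP-D3(BJ)/def2-SVP in the gas phase on the substituted carbon at carbon path, 4.8 kcal/mol, is higher than that on the substituted carbon at nitrogen path, 3.5 kcal/mol.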